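`COC(=O)[CH:7]=[N+:8]=[N-:1].C[C:4]1=[C:2](C)C(=O)OC1=O`

Let us start at the whiteboard with the ring of five atoms in which the bonds change: C7, N8, N1, C2 and C4. We write the reaction out as drawn: `COC(=O)[CH:7]=[N+:8]=[N-:1].C[C:4]1=[C:2](C)C(=O)OC1=O>>COC(=O)[C@H:7]1[N:8]=[N:1][C@@:2]2(C)C(=O)OC(=O)[C@@:4]12C`. On the left, C7 carries the ester group and one hydrogen, it is double-bonded to N8, and N8 is bonded in turn to the terminal N1. In the other partner, C2 and C4 are the two carbons of the ring double bond, and each of them bears a methyl group and a ring carbonyl carbon.

As drawn, from left to right, this step is a 1,3-dipolar cycloaddition of a diazo compound to an alkene.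

Reading across the arrow, we see two bonds form, C7-C4 and N1-C2. C7-N8 drops to a single bond, and C4-C2 drops to a single bond as well. On the right, the five atoms make up a new ring, and the new ring and the old ring share C2 and C4. N8 and N1 are drawn double-bonded in that new ring, C7 still carries its ester group and its hydrogen, and C2 and C4 still carry their methyl groups.

Now we go along the path, and we fix two conventions for it. What follows is electronic energy at B3LYP-D3(BJ)/def2-SVP in the gas phase wherever nothing else is named, with each barrier counted from the complex of the two partners. The charges are IAO charges and the bond orders are of Wiberg's kind, in the IAO basis.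

We keep our eyes on C7-C4 and N1-C2: 26% into the stretch of the path in which the bonds change, the electronic energy at B3LYP-D3(BJ)/def2-SVP in the gas phase stands at 18.7 kcal/mol above the complex of the two partners; C7-C4 is 2.35 Å long (bond order 0.19), N1-C2 is 2.38 Å long (0.14).

How high is the saddle point? The calculation gives a 22.7 kcal/mol barrier in electronic energy above the complex of the two partners at B3LYP-D3(BJ)/def2-SVP in the gas phase. Next to it stands a 24.5 kcal/mol barrier in electronic energy above the complex of the two partners at ωB97M-V/def2-TZVP//B3LYP-D3(BJ)/def2-SVP in the gas phase.

Where does the transition state lie? The transition state lies at 44% of the stretch of the path in which the bonds change. Judged by how far the bond changes have come, the transition state is early. The path runs in one stage.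

What do C7-C4 and N1-C2 look like at the transition state? 44% into the stretch of the path in which the bonds change, the electronic energy at B3LYP-D3(BJ)/def2-SVP in the gas phase stands at 22.7 kcal/mol above the complex of the two partners; C7-C4 is 2.12 Å long (bond order 0.42), N1-C2 is 2.21 Å long (0.33). In the calculation that transition state is s-trans: the non-reacting carbonyl group on C7 has its oxygen on the side of its bond to C7 away from the double bond C7-N8.

We go on along the path and look once more at C7-C4 and N1-C2: 100% into the stretch of the path in which the bonds change, the electronic energy at B3LYP-D3(BJ)/def2-SVP in the gas phase stands at 3.3 kcal/mol below the complex of the two partners; C7-C4 is 1.58 Å long (bond order 0.91), N1-C2 is 1.62 Å long (0.86).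

The point at 100% of that stretch is not the path's end: its energy stands 3.2 kcal/mol above the minimum at the product end of the path. For the whole step we have a reaction energy in electronic energy between the minima at the two ends of the path at B3LYP-D3(BJ)/def2-SVP in the gas phase that comes to -6.5 kcal/mol. With the geometries unchanged, a better level, ωB97M-V/def2-TZVP, gives this step a reaction energy of -15.6 kcal/mol.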